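A: Take the groups around the reacting atoms in `CO[B:5](OC)[CH2:3]/[CH:6]=[CH:1]/c1ccccn1>>CO[B:5](OC)[C@H:1](c1ccccn1)[CH:6]=[CH2:3]`. Two methoxy groups sit on boron B5, whose third bond goes to the methylene carbon C3, and C3 is joined to C6, which carries one hydrogen.

B: And at the other end of that chain?

A: C6 is double-bonded to C1, and C1 carries one hydrogen and a ring, joined through the ring carbon next to nitrogen. That ring has six ring atoms, one of them nitrogen.

B: What differs on the product side?

A: Boron has moved. B5 now sits on C1, which carries boron, hydrogen, the ring and C6, four different groups, so C1 is a stereocentre. C3 has become a methylene end, double-bonded to C6.

B: Does anything else change, the methoxy groups, the ring, the hydrogens?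

A: Nothing else. Both methoxy groups stay on boron, the ring stays on C1 and every hydrogen stays on its carbon, so the two structures are isomers.

B: What happens to the double bond and the ring?

A: In the reactant the double bond is joined directly to the ring, so the two are conjugated. In the product C1 stands between them, and the vinyl group is cut off from the ring.

B: Does boron keep three bonds at both ends?

A: Yes, two to oxygen and one to carbon, in reactant and product alike. Its carbon partner is what changes: a methylene carbon on one side, a carbon bearing the ring on the other.

B: One step and one saddle point between these two structures, then. How high does it stand?

A: No structure was relaxed in a solvent: each number there rests on single points at the gas-phase geometries and is set against the gas phase; energies are electronic, at B3LYP-D3(BJ)/def2-SVP, the barrier counted from the minimum at the reactant end of the path; 0.5 kcal/mol or less counts as about the same. The calculation gives this shift of boron a barrier of 39.2 kcal/mol in the gas phase.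

B: For acetonitrile, the conductor-like model raises the barrier by 0.2 kcal/mol; SMD raises it by 0.9 kcal/mol: the first counts as about the same as in the gas phase.

A: For toluene, the conductor-like model raises the barrier by 0.1 kcal/mol; SMD raises it by 0.7 kcal/mol: the first counts as about the same as in the gas phase.

B: Acetonitrile and toluene leave the barrier about where the other does, 0.1 kcal/mol apart, both in the conductor-like model.

A: By charge is meant the IAO charge. The labelled atoms are boron B5 and the three chain carbons C3, C6 and C1 as drawn: B5-C1 forms, B5-C3 breaks, C3-C6 rises to a double bond and C6-C1 drops to a single bond.

B: At the transition state the labelled atoms bear about as much charge, signs aside, as at the reactant end of the path.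

A: Of every 100 steps computed alike whose labelled atoms bear about as much charge, signs aside, at the transition state, acetonitrile in the conductor-like model lowers the barrier in 46, leaves it about the same in 36 and raises it in 18: this step is one of the 36 with about the same barrier; in SMD acetonitrile raises this step's barrier.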